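The bonds that have to be made and broken stand in the labelled reaction `CS[C:1](=[S:7])[O:9][C:5](C)(C)[CH:3](C)C>>CS[C:1]([SH:7])=[O:9].C[C:5](C)=[C:3](C)C`. As drawn, from left to right, this step is a Chugaev elimination. The reactant `CS[C:1](=[S:7])[O:9][C:5](C)(C)[CH:3](C)C` is a xanthate, a single neutral molecule. Its carbon C1 carries three heteroatoms: the doubly bonded sulfur S7, the singly bonded oxygen O9 and the sulfur of a methylthio group. O9 links C1 to C5, a tertiary carbon that bears two methyl groups and no hydrogen. C5 is bonded to C3, which bears two further methyl groups and one hydrogen, H3. Along the chain S7, C1, O9, C5, C3, H3, the two end atoms share no bond in the reactant as drawn. One bond forms in this step: H3-S7, which joins the doubly bonded sulfur to the hydrogen of C3. Two bonds break: H3-C3, which takes the hydrogen off C3, and C5-O9, which parts the tertiary carbon from the oxygen. At the saddle point the reacting atoms S7, C1, O9, C5, C3 and H3 form a ring of six atoms. The step gives two molecules, `CS[C:1](=[O:9])[SH:7]` and `C[C:5](C)=[C:3](C)C`, the second of them tetramethylethylene. On the sulfur-bearing side, O9-C1 rises to a double bond and C1-S7 drops to a single bond; C1 keeps its methylthio group, and S7 now bears the former H3. In the alkene, C3-C5 rises to a double bond, and C3 and C5 each bear two methyl groups. On geometries from B3LYP-D3(BJ)/def2-SVP throughout: electronic energies in the gas phase, with barriers from the reactant at its lowest located minimum. At B3LYP-D3(BJ)/def2-SVP this step's barrier is 28.1 kcal/mol, at B3LYP-D3(BJ)/def2-TZVP 26.2 kcal/mol: a move by -1.9 kcal/mol. Its class, 73 steps computed alike, has a median of -1.6 kcal/mol for that change, with eight of ten from -2.3 kcal/mol to -0.9 kcal/mol: this step lies inside that span. The barrier at B3LYP-D3(BJ)/def2-SVP with the class's median added came within 0.7 kcal/mol of the barrier at B3LYP-D3(BJ)/def2-TZVP in eight of ten or more of these steps: allow for as much on a next step of the class. For this step too the sum came within the allowance: 26.5 kcal/mol, 0.3 kcal/mol from its barrier at B3LYP-D3(BJ)/def2-TZVP; taken as it is, the barrier at B3LYP-D3(BJ)/def2-SVP misses that at B3LYP-D3(BJ)/def2-TZVP by 1.9 kcal/mol; this step is one of the 73 steps counted.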